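What the forecaster had in front of it: the structures, the bonds that change, the level, the medium and the question. What it lacked: every number of the calculation. So start where it started, with the drawing.

The step as drawn: `C[C:3]1=[C:2](Cl)[CH2:5]S[CH2:9]1>>C[c:3]1[c:2](Cl)[cH:5]s[cH:9]1.[H][H]`.

The step drawn here, read from left to right, is a loss of dihydrogen from a five-membered ring (a 1,4-elimination across the ring).

Reading the reactant `C[C:3]1=[C:2](Cl)[CH2:5]S[CH2:9]1`: the ring is made of C3, C2, C5, the sulfur and C9. C3 carries a methyl group, C2 carries a chlorine, and those two carbons share the ring's one double bond. C5 and C9 are the saturated ring carbons, one on each side of the sulfur. H5 is on C5 and H9 is on C9. The H5-C5 and C9-H9 bonds break and H5-H9 forms, so the two hydrogens leave as `[H][H]` and the ring stays behind as `C[c:3]1[cH:9]s[cH:5][c:2]1Cl`. In that drawn product C5-C2 and C3-C9 gain double-bond character, and C2-C3 drops to a single bond.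

Now the forecast. The forecaster reasoned that both hydrogens would leave in one concerted, nearly synchronous move. It reasoned that this move would demand stretching two strong carbon-hydrogen bonds at once and bringing the two hydrogens together across the ring. The forecaster judged the methyl group on C3 and the chlorine on C2 to be nearly spectators, and it thought their opposing effects would largely cancel. The forecaster argued that the sulfur lone pair would join the emerging sextet and would lower the barrier somewhat. The forecaster concluded that these costs and offsets would give one definite barrier figure.

For the geometry, the forecaster expected both breaking bonds to be clearly stretched at the transition state. It reasoned that the substituents would break the symmetry only weakly, so the two bonds should be nearly equal. It expected the bond on C5 to be very slightly longer than the bond on C9. The forecaster concluded that bond breaking and bond forming would both be partway done, which would make the transition state central.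

On to the calculation. The saddle point it locates has a single imaginary frequency of 1531i cm-1. The path has a single stage.

Energy comes next. Unless the sentence names something else, read every energy as electronic energy at ωB97M-V/def2-TZVP on geometries from B3LYP-D3(BJ)/def2-SVP in the gas phase and every barrier as measured from the minimum at the reactant end of the path. On the geometries optimised at B3LYP-D3(BJ)/def2-SVP, the saddle point's and those of the minima on both sides, the barrier in electronic energy above the minimum at the reactant end of the path in the gas phase comes to 62.1 kcal/mol at B3LYP-D3(BJ)/def2-SVP, 69.6 kcal/mol at M06-2X/6-31G(d), 67.3 kcal/mol at ωB97X-D/def2-SVP, 67.0 kcal/mol at ωB97X-D/def2-TZVP and 65.3 kcal/mol at ωB97M-V/def2-TZVP. The blind forecast of 45.0 kcal/mol for the barrier in electronic energy above the minimum at the reactant end of the path at ωB97M-V/def2-TZVP//B3LYP-D3(BJ)/def2-SVP in the gas phase lies 20.3 kcal/mol under the calculated value. For the overall step, the calculation has a reaction energy of 17.0 kcal/mol between the minima at the two ends of the path, in electronic energy at ωB97M-V/def2-TZVP//B3LYP-D3(BJ)/def2-SVP in the gas phase.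

Then the lengths, bond by bond. The starting structure has H5-C5 measuring 1.10 Å at the reactant end of the path and C9-H9 measuring 1.10 Å. Moving to the saddle point, the calculation has H5-C5 measuring 1.54 Å at the transition state. The forecast of 1.47 Å for H5-C5 is 0.07 Å shorter than the calculated value and counts as a hit. Across the sulfur, the optimised structure has C9-H9 measuring 1.55 Å. The forecast of 1.45 Å for C9-H9 is 0.10 Å shorter than the calculated value and counts as a hit. H5-C5 at the transition state, 1.54 Å, and C9-H9, 1.55 Å, are about the same. Between the two hydrogens the saddle point holds H5-H9 measuring 1.03 Å at the transition state, and the other end of the path holds H5-H9 measuring 0.76 Å at the product end of the path.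

The motion itself is worth a note for later. H5-H9 makes up 49% of the stretching of the three forming and breaking bonds in the imaginary mode. H5-C5 makes up 26% of the stretching of the three forming and breaking bonds in the imaginary mode. C9-H9 makes up 26% of the stretching of the three forming and breaking bonds in the imaginary mode.

Now the electrons. Bond orders are Wiberg bond orders in the IAO basis and charges are IAO charges, at B3LYP-D3(BJ)/def2-SVP. For the departing hydrogens, start with H5 with a charge of 0.15 e at the reactant end of the path and H5 with a charge of 0.01 e at the transition state. The partner on the other carbon has H9 with a charge of 0.14 e at the reactant end of the path and H9 with a charge of 0.01 e at the transition state. The carbons that carry them show C5 with a charge of -0.32 e at the reactant end of the path and C5 with a charge of -0.28 e at the transition state, then C9 with a charge of -0.31 e at the reactant end of the path and C9 with a charge of -0.27 e at the transition state.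

Bond orders at the saddle point: the computed structure has H5-H9 with a bond order of 0.45, H5-C5 with a bond order of 0.45 and C9-H9 with a bond order of 0.44. Inside the ring it has C5-C2 with a bond order of 1.25, C3-C9 with a bond order of 1.25 and C2-C3 with a bond order of 1.53.

Last question: how far have the bonds come? H5-H9 has made 45% of its change in bond order. H5-C5 has made 52% of its change in bond order. C9-H9 has made 53% of its change in bond order. At the transition state, C9-H9 and H5-C5 are about equally far along. Along the path C9-H9 and H5-C5 change together. The three forming and breaking bonds have made 50% of their change in bond order on average at the transition state. The blind forecast that the transition state would be central holds: the transition state is central.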